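`CC(=O)OC[C:6](COC(C)=O)=[C:9]=O.C[C:3]#[CH:1]>>CC(=O)OC[C:6]1(COC(C)=O)[C:9](=O)[C:3](C)=[CH:1]1`

`O=[C:9]=[C:6](Br)Br.C[C:3]#[CH:1]>>C[C:3]1=[CH:1][C:6](Br)(Br)[C:9]1=O`

The pair shown is made of two reactions of a single class: from left to right as drawn, a [2+2] cycloaddition of a ketene with an alkyne to a cyclobutenone each time.

Both reactions have propyne as one partner on the left-hand side, its triple bond joining C3, which bears the methyl group, to C1, which bears the hydrogen. The other partner in each is a ketene, in which C9 is doubly bonded to its oxygen and to C6, and C6 carries two identical substituents. Each right-hand side holds a single molecule, a cyclobutenone, whose ring has four carbon atoms. Its ring runs C6, C9, C3, C1 and back to C6. In both reactions, C6-C1 forms and C9-C3 forms. C6-C9 drops to a single bond, and C3-C1 drops to a double bond. The group that differs between the two reactions is the substituent on C6. In the acetoxymethyl member, C6 carries two acetoxymethyl groups, each attached through its methylene carbon, with the ester oxygen and the acetyl unit beyond that carbon. In the bromo member, C6 carries two bromine atoms, each bonded directly to it. On the left-hand side, these groups stand on the ketene carbon C6. On the right-hand side, they stand on the ring carbon C6, between C9 and C1. In both members and on both sides, the group is therefore attached to an atom whose bonds change.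

The four reaction energies are electronic energies, computed at B3LYP-D3(BJ)/def2-SVP; either member's reaction energy is a difference between the separate, relaxed molecules of the two sides: right-hand side less left-hand side; in the solvent model no structure is relaxed again: reactants and products stand as optimised in the gas phase; a difference of 1.0 kcal/mol or less is too close to call; above that, the lower reaction energy is the more negative or less positive one.

In the gas phase, -44.5 kcal/mol is computed as the reaction energy of the acetoxymethyl member, -54.4 kcal/mol as that of the bromo member; the difference comes to 9.9 kcal/mol, and the lower value belongs to the bromo member.

In a conductor-like polarizable continuum model of acetonitrile the reaction energy of the acetoxymethyl member is -43.6 kcal/mol and that of the bromo member -55.7 kcal/mol: the bromo member is lower in reaction energy by 12.1 kcal/mol.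

The bromo member's reaction energy less the acetoxymethyl member's equals the energy of an exchange on paper, in which the bromo member's reaction runs forwards and the acetoxymethyl member's backwards.

Putting the conductor-like model of acetonitrile in place of the gas phase shifts the acetoxymethyl member's reaction energy by +0.9 kcal/mol and the bromo member's by -1.3 kcal/mol: the difference goes from -9.9 kcal/mol to -12.1 kcal/mol, a change of 2.2 kcal/mol.

For 63 pairs from 55 reactions of the class, one reaction energy shifts by 0.8 kcal/mol and a pair's difference by 0.6 kcal/mol (median sizes); in eight pairs out of ten the difference changes by 1.8 kcal/mol at most; of 57 pairs with a lower member in the gas phase, that member is still the lower in the conductor-like model of acetonitrile in 54, the other one in none, and the call is too close in 3; this pair is part of that count.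

If a further pair from the class is to be judged, take the difference in the conductor-like model of acetonitrile to be its value in the gas phase: within 1.8 kcal/mol of that value eight times out of ten; of the 57 ranked pairs the ranking survives in 54; single reaction energies are shifted more, but less than twice as much: 0.8 kcal/mol against 0.6 kcal/mol in the median; whether the continuum model is right in itself, these counts do not say.

In this pair the difference changes by 2.2 kcal/mol, outside the rule's 1.8 kcal/mol; the ranking is the same both times: the bromo member lies lower in the gas phase and in the conductor-like model of acetonitrile.

How often such an estimate holds was counted on some computed cases of the class; for further cases it may hold less often.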